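`CC[n:3]1[n:6][cH:2][n:9][n:1]1`

Before any numbers, look at what sits where on the ring. An ethyl group stands on N3, and it is the one substituent on this five-membered ring of four nitrogens and one carbon. N3 has N1 and N6 as its ring neighbours, and C2, the ring carbon, bears a hydrogen and lies between N6 and N9. The reaction as drawn is `CC[n:3]1[n:6][cH:2][n:9][n:1]1>>CC[N-:3][N+:6]#[CH:2].[N:9]#[N:1]`. The step drawn here, read from left to right, is a loss of dinitrogen from a 2-substituted tetrazole to a nitrile imine. Two ring bonds break, C2-N9 and N3-N1. That frees N1 and N9 as a molecule of dinitrogen, with a triple bond between them. The ethyl-bearing N3 stays on N6 in the other product, which is drawn with a negative charge on N3, a positive charge on N6 and a triple bond from N6 to C2.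

What should that cost? The forecaster reasoned that the fragmentation would be thermally demanding. It argued that the ring must give up its special stabilisation at the transition state. It thought that the nitrile imine would be a high-energy product as well. The forecaster judged that dinitrogen would be a strong driving force for the overall balance. It expected the lost ring stabilisation and the costly nitrile imine to outweigh that gain, and it concluded that the products would lie uphill of the reactant.

To put figures on all this, energies are given in electronic energy at ωB97M-V/def2-TZVP//B3LYP-D3(BJ)/def2-SVP in the gas phase and a barrier is counted from the reactant at its lowest located minimum, unless something else is named. The fragmentation faces a 53.0 kcal/mol barrier in electronic energy above the reactant at its lowest located minimum at ωB97M-V/def2-TZVP//B3LYP-D3(BJ)/def2-SVP in the gas phase. The blind forecast of 50.0 kcal/mol for the barrier in electronic energy above the reactant at its lowest located minimum at ωB97M-V/def2-TZVP//B3LYP-D3(BJ)/def2-SVP in the gas phase was 3.0 kcal/mol too low.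

A barrier needs a starting point, and the path offers one of its own in the minimum at its reactant end. From there the climb comes to a 53.0 kcal/mol barrier in electronic energy above the minimum at the reactant end of the path at ωB97M-V/def2-TZVP//B3LYP-D3(BJ)/def2-SVP in the gas phase.

The same geometries can also be rescored by other methods. With the saddle point and the minima on both sides kept as optimised at B3LYP-D3(BJ)/def2-SVP, the barrier in electronic energy above the reactant at its lowest located minimum in the gas phase comes to 46.1 kcal/mol at B3LYP-D3(BJ)/def2-SVP, 52.4 kcal/mol at M06-2X/6-311+G(d,p), 56.8 kcal/mol at ωB97X-D/def2-SVP and 53.0 kcal/mol at ωB97M-V/def2-TZVP. For a chemist reading these figures, the gap to the method that made the geometries is the next thing to look at. Set against B3LYP-D3(BJ)/def2-SVP, M06-2X/6-311+G(d,p)//B3LYP-D3(BJ)/def2-SVP raises the barrier, counted from the reactant at its lowest located minimum, by 6.3 kcal/mol; both barriers are in electronic energy in the gas phase. Set against B3LYP-D3(BJ)/def2-SVP, ωB97X-D/def2-SVP//B3LYP-D3(BJ)/def2-SVP raises the barrier, counted from the reactant at its lowest located minimum, by 10.7 kcal/mol; both barriers are in electronic energy in the gas phase.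

That leaves where the step ends up. The calculation gives a reaction energy of 25.6 kcal/mol in electronic energy between the minima at the two ends of the path at ωB97M-V/def2-TZVP//B3LYP-D3(BJ)/def2-SVP in the gas phase. The same path also carries a reaction energy of 24.6 kcal/mol in electronic energy between the minima at the two ends of the path at B3LYP-D3(BJ)/def2-SVP in the gas phase. Full separation brings a reaction energy of 27.2 kcal/mol in electronic energy between the separate, relaxed molecules of the two sides at ωB97M-V/def2-TZVP//B3LYP-D3(BJ)/def2-SVP in the gas phase. The blind forecast of 15.0 kcal/mol for the reaction energy in electronic energy between the separate, relaxed molecules of the two sides at ωB97M-V/def2-TZVP//B3LYP-D3(BJ)/def2-SVP in the gas phase was 12.2 kcal/mol too low.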